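The forecaster had before it two drawn molecules, the product, the bonds that change, and the information that the reacting atoms form a ring of six atoms at an endo, s-cis saddle point. No energy, length or bond order of the calculation was available to it. The reaction as drawn is `N#C/[CH:2]=[CH:5]\[CH:9]=[CH2:7].O=C/[CH:4]=[CH:8]/Cl>>N#C[C@@H:2]1[CH:5]=[CH:9][CH2:7][C@@H:4](C=O)[C@@H:8]1Cl`. To fix the names, partner A is `[CH2:7]=[CH:9]/[CH:5]=[CH:2]\C#N`, which bears C2, C5, C7 and C9, and partner B is `O=C/[CH:4]=[CH:8]/Cl`, which bears C4 and C8. In partner A a cyano group stands on C2, and C7 is a methylene end. In partner B the aldehyde group stands on C4 and the chlorine on C8. C7-C4 forms and C2-C8 forms, and the product is a six-membered carbocycle that keeps one double bond in the ring.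

The forecaster reasoned that the cyano group leaves partner A short of electrons. It reasoned that the aldehyde group and the chlorine do the same to partner B, so that neither partner would donate strongly into the other. The forecaster also thought that the reactive shape of partner A would be costly to reach with the cyano group placed as drawn. It judged the pairing of C7 with C4 to be the electronically unnatural match, and all of this should push the barrier up. For the geometry, the forecaster argued that C2-C8 joins two substituted carbons and should therefore be the longer of the two contacts. C7-C4 was expected to be the more advanced bond. The forecaster assumed a moderate release of energy on ring formation, and the saddle point should then lie in the middle of the path.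

The calculated lengths come first. At C7, the methylene end, the optimised saddle point has a C7-C4 distance of 2.27 Å at the transition state. On this contact, the forecast of 2.17 Å for C7-C4 is 0.10 Å shorter than the calculated value and counts as a hit. The bond between the two substituted carbons appears with a C2-C8 distance of 2.24 Å. The forecast of 2.38 Å for C2-C8 is 0.14 Å longer than the calculated value and counts as a hit.

The energies need a convention: energies are given in electronic energy at ωB97M-V/def2-TZVP//B3LYP-D3(BJ)/def2-SVP in the gas phase, unless something else is named, and a barrier is counted from the separated molecules. Splitting the climb into its parts, the 24.0 kcal/mol of electronic energy to distort partner A, the 12.7 kcal/mol of electronic energy to distort partner B and the electronic interaction energy of -19.9 kcal/mol between them add up to the barrier of 16.8 kcal/mol in electronic energy above the separated molecules at B3LYP-D3(BJ)/def2-SVP in the gas phase. For the whole reaction the calculation yields a -41.6 kcal/mol reaction energy in electronic energy between the separate, relaxed molecules of the two sides at ωB97M-V/def2-TZVP//B3LYP-D3(BJ)/def2-SVP in the gas phase. The climb to the saddle point comes out as a 23.5 kcal/mol barrier in electronic energy above the separated molecules at ωB97M-V/def2-TZVP//B3LYP-D3(BJ)/def2-SVP in the gas phase. As to its height, the blind forecast of 24.0 kcal/mol for the barrier in electronic energy above the separated molecules at ωB97M-V/def2-TZVP//B3LYP-D3(BJ)/def2-SVP in the gas phase lies 0.5 kcal/mol over the calculated value and counts as a hit.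

What remains is how far the bonding has come at the saddle point. A definition is needed here: by bond order is meant the Wiberg bond order in the IAO basis, by charge the IAO charge, at B3LYP-D3(BJ)/def2-SVP. For the two new bonds taken singly, C7-C4 has made 35% of its change in bond order at the transition state, and C2-C8 has made 37% of its change in bond order. On average the two forming bonds stand at 36% of their change in bond order. Regarding the place of the saddle point on the path, the blind forecast that the transition state would be central does not hold: the transition state is early.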